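`C[C@@H:1]1[CH:5]=[C:4](C(=O)C(F)(F)F)[CH2:2][N:6]=[N:3]1>>C/[CH:1]=[CH:5]\[C:4](C(=O)C(F)(F)F)=[CH2:2].[N:6]#[N:3]`

`COC(OC)[C:4]1=[CH:5][C@@H:1](C)[N:3]=[N:6][CH2:2]1>>COC(OC)[C:4](/[CH:5]=[CH:1]\C)=[CH2:2].[N:3]#[N:6]`

The two reactions shown share their class: either one, taken from left to right as drawn, is a retro-Diels-Alder loss of dinitrogen from a 3,6-dihydropyridazine to a diene.

The one change between the two structures is the group on C4: a trifluoroacetyl group in the trifluoroacetyl member, a dimethoxymethyl group in the dimethoxymethyl member. In each member the left-hand side is one molecule, a six-membered ring of C1, C5, C4, C2, N6 and N3. The right-hand side is two molecules: an open-chain diene with the carbon chain C1, C5, C4, C2, and dinitrogen made of N6 and N3. The labels name the same atoms in both members, and the bond changes are common to both. C1-N3 breaks and C2-N6 breaks, which opens the ring and separates the two nitrogen atoms from the carbon chain. C1-C5 rises to a double bond, C4-C2 rises to a double bond, N6-N3 rises to a triple bond, and C5-C4 drops to a single bond. On the left-hand side the changed group stands on C4, an atom of C5-C4 and C4-C2, directly next to C2, which is an atom of the broken C2-N6. On the right-hand side it stands on C4 again, an internal carbon of the diene, bonded to the methylene end C2.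

Lower means further towards the negative; at 1.0 kcal/mol or less apart, two reaction energies are too close to call; either member's reaction energy is a difference between the separate, relaxed molecules of the two sides: right-hand side less left-hand side; neither the level nor the medium changes: each number is a reaction energy at B3LYP-D3(BJ)/def2-SVP in the gas phase; reactants and products keep the structures optimised at B3LYP-D3(BJ)/def2-SVP, where their harmonic frequencies are computed as well; each free energy is that of ideal gases at 1 atm and 298.15 K; where one molecule becomes two, vibration is traded for the free motion of a further molecule, and the entropy so gained puts the reaction energy in free energy below the electronic one. For the reaction energy in electronic energy the calculation returns -26.9 kcal/mol for the trifluoroacetyl member and -28.3 kcal/mol for the dimethoxymethyl member: a difference of 1.4 kcal/mol, and the dimethoxymethyl member lies lower. In free energy the trifluoroacetyl member shows a reaction energy of -42.3 kcal/mol, the dimethoxymethyl member one of -42.7 kcal/mol: a difference of 0.4 kcal/mol, too close to call. Run the dimethoxymethyl member's reaction forwards and the trifluoroacetyl member's backwards, on paper: the energy of that exchange is the dimethoxymethyl member's reaction energy less the trifluoroacetyl member's. The trifluoroacetyl member's reaction energy shifts by -15.4 kcal/mol between electronic energy and free energy; the dimethoxymethyl member's shifts by -14.4 kcal/mol; that takes the difference from -1.4 kcal/mol to -0.4 kcal/mol: a change of 1.0 kcal/mol. Within the class (315 counted pairs from 253 reactions), one reaction energy shifts by 14.8 kcal/mol and a pair's difference by 0.4 kcal/mol (median sizes); in eight pairs out of ten the difference changes by 0.8 kcal/mol at most; 240 pairs can be ranked in electronic energy, and in free energy the ranking is unchanged in 216, reversed in none and lost, as too close, in 24; that count includes this pair. If the pair is a new one of this class, carry the difference in electronic energy over unchanged; eight times out of ten the difference in free energy lies within 0.8 kcal/mol of that; of the 240 ranked pairs the ranking survives in 216; the 0.4 kcal/mol of a difference compares with 14.8 kcal/mol for a reaction energy on its own: at least double; the accuracy of the harmonic treatment is not what these counts test. This pair's own difference changes by 1.0 kcal/mol between the two settings, outside the rule's 0.8 kcal/mol; in electronic energy the lower reaction energy belongs to the dimethoxymethyl member; in free energy the call is too close.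

How often such an estimate holds was counted on some computed cases of the class; for further cases it may hold less often.

With the geometries unchanged, a better level, ωB97M-V/def2-TZVP, gives electronic reaction energies of -33.1 kcal/mol for the trifluoroacetyl member and -33.1 kcal/mol for the dimethoxymethyl member. By those values the two reaction energies are too close to rank.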